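On the left of `CC(C)(c1ccc(C#N)cc1)[CH:4]=[O+:1][BH3-:9]>>CC(C)(c1ccc(C#N)cc1)[CH2:4][O:1][BH2:9]` the carbonyl carbon C4 carries one hydrogen and a quaternary carbon, and that quaternary carbon holds two methyl groups and a benzene ring with a cyano group in the para position. The oxygen on C4, O1, is bound to a boron, B9, and the drawing puts a plus charge on O1 and a minus charge on B9. B9 carries three hydrogens, one of them named H9. The starting material is an aldehyde with borane attached at its oxygen, drawn as one molecule, and the hydrogen that moves is already on board. B9 and C4 are both joined to O1, so H9 travels between two atoms that share a neighbour. In this step the B9-H9 bond breaks, the H9-C4 bond forms, and C4-O1 drops to a single bond. The product is a neutral alkoxyborane: C4 now bears two hydrogens, B9 is left with two hydrogens, and neither O1 nor B9 carries a charge.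

Of this reaction's class 31 reactions are computed by us and summarised on a card (the numbers of one class's reactions, counted together); each is, as drawn, a hydride shift from boron to carbon in the Lewis adduct of a borane and a carbonyl compound; these reactions all start from the adduct of an aldehyde whose formyl group stands on an aromatic ring, a propanal or 2-methylpropanal with an aromatic ring at position 2, or a ketone with an aromatic ring and a saturated carbon on its carbonyl carbon, and borane or dimethylborane, and have their barrier counted from that adduct, not from the free reactants; each holds 13 to 18 non-hydrogen atoms in all. The setting: electronic energy, ωB97M-V/def2-TZVP//B3LYP-D3(BJ)/def2-SVP, the gas phase; a barrier is measured from the minimum at the reactant end of the path. The card's median barrier is 13.2 kcal/mol, and eight of ten of its barriers lie between 10.1 kcal/mol and 13.5 kcal/mol. On its own members, one left out at a time, the card's estimate errs by 1.3 kcal/mol on the mean and stays within two kcal/mol for 71% of them. For this reaction the estimate, the median of the other members, is 13.1 kcal/mol. This reaction's own calculation finds a barrier of 13.2 kcal/mol. The range of eight in ten of the card's barriers has this one inside it. 0.1 kcal/mol too low: so the estimate came out, a miss smaller than the card's mean error of 1.3 kcal/mol. At the saddle point, in eight of ten of the card's reactions H9-C4 measures between 1.93 Å and 2.16 Å; the card's estimate is 2.06 Å, the calculated length 2.10 Å; in eight of ten of the card's reactions B9-H9 measures between 1.24 Å and 1.26 Å; the card's estimate is 1.24 Å, the calculated length 1.24 Å.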